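Which groups sit on or next to the reacting atoms of this step, `O=[C:7]([N:5]=[N+:6]=[N-:1])[CH2:2]C1CC1>>[N:1]#[N:6].O=[C:7]=[N:5][CH2:2]C1CC1`?

The step drawn here, read from left to right, is a Curtius rearrangement.

The reactant `[N-:1]=[N+:6]=[N:5][C:7](=O)[CH2:2]C1CC1` is an acyl azide. C7 is a carbonyl carbon: it bears the carbonyl oxygen, the azide chain through N5, and the methylene carbon C2. C2 bears two hydrogens and a cyclopropyl group, a three-membered ring of carbon atoms. The azide chain runs from N5 through N6 to N1, with a formal positive charge on N6 and a formal negative charge on N1. N5-N6 and N6-N1 are both drawn as double bonds.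

Which bonds are lost? Two of them. C2-C7 breaks, which parts the methylene carbon from the carbonyl carbon. N5-N6 breaks as well, which parts N6 and N1 from the rest of the azide chain.

Which bond is new? One bond forms in this step: C2-N5, between the methylene carbon and the azide nitrogen that stood on C7. No bond of the cyclopropyl ring changes, and the carbon-oxygen bond is drawn double on both sides.

What stands on the right of the arrow? Two molecules. One is dinitrogen, `[N:1]#[N:6]`, in which N1 and N6 are joined by a triple bond and carry no formal charge. The other is the isocyanate `O=[C:7]=[N:5][CH2:2]C1CC1`: N5 now bears C2, and C7-N5 rises to a double bond, which leaves C7 with two double bonds, one to oxygen and one to N5.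

Gas phase, electronic energies, barriers from the reactant at its lowest located minimum; the geometries come from B3LYP-D3(BJ)/def2-SVP.

The barrier of this step: 34.9 kcal/mol at B3LYP-D3(BJ)/def2-SVP; 26.9 kcal/mol at ωB97M-V/def2-TZVP; the move, -8.0 kcal/mol.

Its class, 203 steps computed alike, has a median of -8.0 kcal/mol for that change, with eight of ten from -9.1 kcal/mol to -7.2 kcal/mol: this step lies inside that span.

Add the class's median to a barrier at B3LYP-D3(BJ)/def2-SVP: in eight of ten or more of these steps the sum lay within 1.1 kcal/mol of the barrier at ωB97M-V/def2-TZVP; on a next step of the class allow for as much.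

For this step too the sum came within the allowance: 26.9 kcal/mol, 0.0 kcal/mol from its barrier at ωB97M-V/def2-TZVP.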